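Let us put the step on the board: `N#CC[N:2]=[N+:7]=[N-:4].CC(C)OC[C:8]#[CH:5]>>CC(C)OC[c:8]1[n:4][n:7][n:2](CC#N)[cH:5]1`. The forecaster thought that neither molecule was conjugated and that the substituents would bias the step only mildly.

The step drawn here, read from left to right, is a 1,3-dipolar cycloaddition of an azide to an alkyne. Partner A is `N#CC[N:2]=[N+:7]=[N-:4]`, which bears N2, N4 and N7, and partner B is `[CH:5]#[C:8]COC(C)C`, which bears C5 and C8.

We read the drawing slowly. The three nitrogens form a chain with N7 in the middle, N7 carrying the formal positive charge and N4 the formal negative charge. N2 bears the cyanomethyl group. On the other molecule C5 is the terminal alkyne carbon with its hydrogen, and C8 bears the isopropoxymethyl group. Two bonds form, N2-C5 and N4-C8. On the right we see a five-membered ring.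

Now we follow the forecaster's path from these structures. The forecaster reasoned that the cyanomethyl group would trim the barrier slightly, and that the isopropoxymethyl group would leave the triple bond unactivated. With nothing to help it along, the step should have an electronic barrier of real height. The forecaster judged that the cost of bringing two independent molecules into one ordered structure should lift the free-energy barrier markedly above the electronic one.

What about the two new bonds? The forecaster reasoned that the alkyne was unpolarised and that the azide was only weakly polarised. The forecaster mistook the terminal nitrogen N4 for the nucleophilic end, which in an azide is the substituted nitrogen, and expected N4 to sit a little closer to C8 than N2 to C5. The forecaster pictured the transition state as central, roughly midway between the separate molecules and the finished ring.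

Now we leave the forecast and turn to the calculation, beginning with energies. We fix our convention on the board: what follows is free energy (low modes after Grimme, 1 atm) at M06-2X/def2-TZVP on geometries from B3LYP-D3(BJ)/def2-SVP in the gas phase, with each barrier counted from the separated molecules, wherever nothing else is named.

What does it cost to bring the two molecules to the saddle point, counted in bare electronic terms? The 17.9 kcal/mol of electronic energy to distort partner A, the 6.6 kcal/mol of electronic energy to distort partner B and the electronic interaction energy of -12.7 kcal/mol between them add up to the barrier of 11.8 kcal/mol in electronic energy above the separated molecules at B3LYP-D3(BJ)/def2-SVP in the gas phase. Looking at each partner in turn, the electronic distortion energy of partner B at B3LYP-D3(BJ)/def2-SVP in the gas phase, 6.6 kcal/mol, is smaller than that of partner A, 17.9 kcal/mol.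

Turning to free energy, on the geometries optimised at B3LYP-D3(BJ)/def2-SVP, the saddle point's and those of the minima on both sides, the barrier in free energy (low modes after Grimme, 1 atm) above the separated molecules in the gas phase comes to 25.4 kcal/mol at B3LYP-D3(BJ)/def2-SVP, 29.4 kcal/mol at B3LYP/6-31G(d), 29.0 kcal/mol at B3LYP-D3(BJ)/def2-TZVP, 33.3 kcal/mol at ωB97X-D/def2-TZVP and 34.0 kcal/mol at M06-2X/def2-TZVP. The blind forecast of 36.0 kcal/mol for the barrier in free energy (low modes after Grimme, 1 atm) above the separated molecules at M06-2X/def2-TZVP//B3LYP-D3(BJ)/def2-SVP in the gas phase proved 2.0 kcal/mol too high, which counts as a hit.

The other end of the path belongs on the board too, and there we write down a reaction energy of -52.9 kcal/mol between the separate, relaxed molecules of the two sides, in free energy (low modes after Grimme, 1 atm) at M06-2X/def2-TZVP//B3LYP-D3(BJ)/def2-SVP in the gas phase.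

Back to the saddle point and its geometry. Between the substituted nitrogen and the terminal alkyne carbon, the optimised structure has N2-C5 measuring 2.22 Å at the transition state. The forecast of 2.23 Å for N2-C5 proved 0.01 Å too long, which counts as a hit.

We move across to the other forming bond, where the computed structure has N4-C8 measuring 2.18 Å. The forecast of 2.16 Å for N4-C8 proved 0.02 Å too short, which counts as a hit. Setting the two side by side on the board, N2-C5 at the transition state, 2.22 Å, is longer than N4-C8, 2.18 Å.

For scale, we write the finished ring beside them, with N2-C5 measuring 1.36 Å at the product end of the path and N4-C8 measuring 1.37 Å.

A second convention joins the first: the charges are IAO charges and the bond orders are of Wiberg's kind, in the IAO basis, at B3LYP-D3(BJ)/def2-SVP. How far have the bonds come at the saddle point? In the calculation we find a bond order of 0.27 for N2-C5 at the transition state and a bond order of 0.29 for N4-C8. The two forming bonds have made 21% of their change in bond order on average.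

We also look at the two old bonds in the reacting chain and triple bond, where the computed values are a bond order of 2.14 for N7-N4 and a bond order of 2.54 for C5-C8.

Last on the board is the shape of the whole path. Along the path the bonds change in one stage. The blind forecast that the transition state would be central does not hold: the transition state is early.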